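`C=C(C)[CH:7]([N:9]=[C:4]=O)[NH2:1]`

C7 carries an amino group, an isocyanate group and an isopropenyl group in `C=C(C)[CH:7]([N:9]=[C:4]=O)[NH2:1]>>C=C(C)/[CH:7]=[N:9]/[C:4](=O)[NH2:1]`. A carbon-nitrogen bond forms, a carbon-nitrogen bond breaks, a carbon-nitrogen single bond becomes a double bond and a carbon-nitrogen double bond becomes a single bond: this pattern the step shares with the other members of its class, steps that start from one molecule, all from a public data set, all recomputed alike. The sorting looks at the changing bonds and at which of them share an atom, at nothing beyond in the molecule; the members hold up to 10 non-hydrogen atoms. C7 also bears one hydrogen, and both nitrogens, N1 and N9, are attached to that carbon. N1 is the nitrogen of the amino group and carries two hydrogens. N9 is the nitrogen of the isocyanate group, doubly bonded to C4, and C4 is in turn doubly bonded to the oxygen. The isopropenyl group joins C7 through the carbon that bears a methyl group and a double bond to a terminal methylene. N1 and C4 have no bond between them in the starting molecule: N1 is two bonds from N9 and three bonds from C4. In the step the amino nitrogen passes from C7 to C4: the C4-N1 bond forms and the N1-C7 bond breaks. C4-N9 drops to a single bond, and C7-N9 rises to a double bond. At the saddle point the reacting atoms N1, C4, N9 and C7 form a ring of four atoms. The product is an imine whose nitrogen N9 bears a carbamoyl group, with N1 now attached to the carbonyl carbon C4. Barriers from the minimum at the reactant end of the path, in electronic energy, in the gas phase, on geometries optimised at B3LYP-D3(BJ)/def2-SVP. This step's barrier reads 42.3 kcal/mol at M06-2X/def2-TZVP and 40.0 kcal/mol at ωB97M-V/def2-TZVP, a move by -2.3 kcal/mol. Its class, 116 steps computed alike, has a median of -1.6 kcal/mol for that change, with eight of ten from -2.4 kcal/mol to -0.6 kcal/mol: this step lies inside that span. Take the barrier at M06-2X/def2-TZVP of a next step computed alike and add the median of its class; the barrier at ωB97M-V/def2-TZVP should lie within 1.0 kcal/mol of that: of the steps counted, eight of ten or more bear that out. If nothing is added, this step's barrier at M06-2X/def2-TZVP is 2.3 kcal/mol off the one at ωB97M-V/def2-TZVP; once the median is added the distance is 0.7 kcal/mol (the sum: 40.7 kcal/mol): within the allowance. This step is itself among the 116 steps counted.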